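The one bond that has to be made in `Fc1cc(F)cc([C:9]#[N+:7][N-:6][CH:8]=[CH2:4])c1>>Fc1cc(F)cc([C:9]2=[N:7][N:6]=[CH:8][CH2:4]2)c1` is C9-C4, joining the carbon of the nitrile imine to the methylene end of the vinyl group, and no bond is drawn as breaking outright. The step drawn here, read from left to right, is a 1,5-electrocyclisation of an N-vinyl nitrile imine. The remaining changes shift bond type along the chain: N6-C8 rises to a double bond, C8-C4 drops to a single bond, and C9-N7 drops to a double bond. In the reactant, N7 carries a formal positive charge and N6 a formal negative one. The product `Fc1cc(F)cc([C:9]2=[N:7][N:6]=[CH:8][CH2:4]2)c1` carries neither charge and contains a five-membered ring. A phenyl ring with two fluorine substituents sits on C9, one of the two atoms that must bond.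

Several questions are open. How long is the new bond at the saddle point, and how far has it come? What is the state of the other bonds there? Does either end of the new bond change its charge on the way? How high is the climb, and where does the step end?

For the geometry, the calculation has C9-C4 at 2.40 Å at the transition state, and next comes C9-C4 at 1.50 Å at the product end of the path. For the electronic description, charges are IAO charges and bond orders are Wiberg bond orders in the IAO basis, at B3LYP-D3(BJ)/def2-SVP. In these terms, C9-C4 has made 28% of its change in bond order at the transition state, and the transition state is early. Along the chain, the optimised structure has N6-C8 with a bond order of 1.35 at the transition state, C8-C4 with a bond order of 1.56 and C9-N7 with a bond order of 1.98. Drawn single in both structures, the nitrogen-nitrogen link appears as N6-N7 with a bond order of 1.36.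

What of the charges at the two ends of the new bond? One end has 0.05 e on C9 at the reactant end of the path and 0.05 e on C9 at the transition state. The other has -0.37 e on C4 at the reactant end of the path and -0.36 e on C4 at the transition state.

Turning to the energy, unless something else is named, an energy here is an electronic energy with zero-point energy at ωB97M-V/def2-TZVP on geometries from B3LYP-D3(BJ)/def2-SVP in the gas phase, and a barrier is counted from the minimum at the reactant end of the path. Over this path the calculation finds a 12.9 kcal/mol barrier in electronic energy with zero-point energy above the minimum at the reactant end of the path at ωB97M-V/def2-TZVP//B3LYP-D3(BJ)/def2-SVP in the gas phase. The path has a single stage. The step closes with a -49.4 kcal/mol reaction energy in electronic energy with zero-point energy between the minima at the two ends of the path at ωB97M-V/def2-TZVP//B3LYP-D3(BJ)/def2-SVP in the gas phase.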